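The vinyl member: `C=C[C:5]#[N+:1][O-:2].O=C1C=CC(=O)N1C[CH:8]=[CH2:3]>>C=C[C:5]1=[N:1][O:2][C@@H:8](CN2C(=O)C=CC2=O)[CH2:3]1`. The hydrogen member: `[CH:5]#[N+:1][O-:2].O=C1C=CC(=O)N1C[CH:8]=[CH2:3]>>O=C1C=CC(=O)N1C[C@@H:8]1[O:2][N:1]=[CH:5][CH2:3]1`. One class holds both reactions shown: taken from left to right as drawn, either one is a 1,3-dipolar cycloaddition of a nitrile oxide to an alkene.

One swap separates the two: C5 bears a vinyl group in the vinyl member and a plain hydrogen in the hydrogen member. Left-hand side, both members: two separate molecules. One is the nitrile oxide, the chain C5, N1, O2, with C5 and N1 triply bonded, a formal plus charge on N1 and a formal minus charge on O2. The other is the same molecule in both reactions: a maleimide whose ring nitrogen carries an allyl chain. Its double bond is C3-C8, with C3 the terminal methylene carbon and C8 the carbon that bears the rest of the chain. Right-hand side: one molecule, holding a five-membered ring of C5, N1, O2, C8 and C3, in that sequence. Two bonds are new, C5-C3 and O2-C8, and they close that ring. No atom pair comes apart. C3-C8 drops to a single bond. C5-N1, triple on the left, is double on the right, and the formal charges on N1 and O2 are gone. Now the changed group's place. On the left it stands directly on C5, the carbon of the nitrile oxide and an atom whose bonds change. On the right it stands on that same atom, now a ring carbon bonded to N1 and C3, with the group itself outside the ring.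

Right-hand side less left-hand side, taken between the separate, relaxed molecules of the two sides: that is either member's reaction energy; which member has the lower, that is the more negative, reaction energy is said only for differences above 1.0 kcal/mol; the four reaction energies are electronic energies, computed for the gas phase; the four numbers rest on the structures optimised at B3LYP-D3(BJ)/def2-SVP. The vinyl member has a reaction energy of -40.2 kcal/mol at B3LYP/def2-SVP, the hydrogen member one of -40.8 kcal/mol; neither is named as the lower, since 0.6 kcal/mol is too close to call. At B3LYP-D3(BJ)/def2-SVP the reaction energy of the vinyl member is -48.5 kcal/mol and that of the hydrogen member -46.6 kcal/mol; the vinyl member's reaction energy is the lower of the two, by 1.9 kcal/mol. On paper, the hydrogen member's reaction forwards and the vinyl member's backwards add up to an exchange, whose energy is the hydrogen member's reaction energy less the vinyl member's. The step from B3LYP/def2-SVP to B3LYP-D3(BJ)/def2-SVP changes the reaction energy of the vinyl member by -8.3 kcal/mol and that of the hydrogen member by -5.8 kcal/mol; the difference reads -0.6 kcal/mol at B3LYP/def2-SVP and +1.9 kcal/mol at B3LYP-D3(BJ)/def2-SVP and so changes by 2.5 kcal/mol. In this class, where 865 pairs of 961 reactions are counted, a pair's difference changes by a median of 0.6 kcal/mol, against 7.4 kcal/mol for a reaction energy alone, both as sizes; in eight pairs out of ten the change is 1.3 kcal/mol or less; 597 pairs can be ranked at B3LYP/def2-SVP, and at B3LYP-D3(BJ)/def2-SVP the ranking is unchanged in 528, reversed in 8 and lost, as too close, in 61; this pair was itself counted. For one more pair from the class, no correction is applied: the difference at B3LYP/def2-SVP is taken over at B3LYP-D3(BJ)/def2-SVP, and eight times out of ten that misses by 1.3 kcal/mol or less; the ranking is kept in 528 of 597 ranked pairs; the 0.6 kcal/mol of a difference compares with 7.4 kcal/mol for a reaction energy on its own: at least double; the 1.3 kcal/mol reflects how the differences scatter, not how accurate either level is. Held against that rule, this pair's difference changes by 2.5 kcal/mol, outside the rule's 1.3 kcal/mol; the call is too close at B3LYP/def2-SVP; at B3LYP-D3(BJ)/def2-SVP the lower reaction energy belongs to the vinyl member.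

How often such an estimate holds was counted on some computed cases of the class; for further cases it may hold less often.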